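In `N#[C:5][N:8](O)[CH:7]=[O:1]>>N#[C:5][O:1]/[CH:7]=[N:8]/O` the bond to be made is C5-O1 and the bond to be broken is N8-C5.

The steps classed with this one are steps that start from one molecule, taken from two public data sets and computed anew; they share one pattern of bonds with it: a carbon-oxygen bond forms, a carbon-nitrogen bond breaks, a carbon-nitrogen single bond becomes a double bond and a carbon-oxygen double bond becomes a single bond. Membership goes by the changing bonds and by which of them share an atom, not by what else the molecule bears; the largest member has 10 non-hydrogen atoms.

What stands around these atoms in the reactant? N8 is the centre of the molecule and bears three groups: a hydroxyl group, the cyano group through C5, and the formyl group through C7. C5 has a single bond to N8 and a triple bond to its terminal nitrogen. C7 carries one hydrogen and a double bond to O1.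

How are the reacting atoms linked at the start? They form an open chain that runs O1, C7, N8, C5. The new bond joins the two ends of this chain, and at the saddle point the four reacting atoms form a ring.

What is new in the product? The cyano group now stands on O1, which links C5 to C7 through two single bonds. C7-O1 drops to a single bond. N8-C7 rises to a double bond, and N8 now bears C7 and the hydroxyl group alone.

In this class one molecule passes through the saddle point; level, geometries and harmonic frequencies: B3LYP-D3(BJ)/def2-SVP, gas phase; both barriers count from the minimum at the reactant end of the path. Vibrations keep half a quantum each even at absolute zero: the zero-point energy; its change on the way to the saddle point goes into the barrier. The electronic barrier of this step, 56.5 kcal/mol, becomes 55.2 kcal/mol with zero-point energy: the correction amounts to -1.3 kcal/mol. -2.5 kcal/mol is the median correction over 111 of the class's steps, and -2.8 kcal/mol to -1.6 kcal/mol holds four in five of them; the step told here lies over that range. The rule to carry over: electronic barrier less 2.5 kcal/mol gives the barrier with zero-point energy, within 0.9 kcal/mol for at least four in five counted steps. For this step the median correction gives 54.0 kcal/mol, the computed barrier 55.2 kcal/mol: a gap of 1.2 kcal/mol, outside the margin.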